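Which bonds have to be made and broken, named by atom label, in `COC[C:7]#[N+:1][CH-:3][C:5](C)=[CH2:6]>>COC[C:7]1=[N:1][CH:3]=[C:5](C)[CH2:6]1`? As drawn, from left to right, this step is a 1,5-electrocyclisation of a C-vinyl nitrile ylide. The one bond to be made is C7-C6, and it closes the ring; no pair of bonded atoms is parted. C5-C6 drops to a single bond and C3-C5 rises to a double bond. The reactant is an open chain with a formal positive charge on N1, a formal negative charge on C3, and a triple bond from N1 to C7. A methoxymethyl group sits at C7, C3 carries one hydrogen, C5 carries a methyl group, and C6 is a methylene end. The product is a neutral five-membered ring with one nitrogen atom and two double bonds. In it, C7 is double-bonded to N1, and the methylene carbon C6 stands between C5 and C7. One set of geometries, optimised at B3LYP-D3(BJ)/def2-SVP, serves both levels; by reaction energy is meant the difference between the reactant and the product, each at its lowest located minimum; the comparison is of electronic energies in the gas phase. The reaction energy of this step is -44.6 kcal/mol at M06-2X/def2-TZVP, -48.6 kcal/mol at ωB97M-V/def2-TZVP: a shift of -4.0 kcal/mol. Over 145 counted steps of this class, the median shift is -3.9 kcal/mol, with eight of ten between -4.3 kcal/mol and -3.1 kcal/mol; this step, one of those counted, lies inside that span. For a further step in this class, its reaction energy at M06-2X/def2-TZVP less 3.9 kcal/mol stands for the one at ωB97M-V/def2-TZVP, give or take 0.8 kcal/mol (how far that span reaches from its median); such a margin covers the move from one level to the other and says nothing of the error left at the second. Applied to this step, the rule turns -44.6 kcal/mol into -48.5 kcal/mol (less 3.9 kcal/mol), against -48.6 kcal/mol at ωB97M-V/def2-TZVP, a gap of 0.1 kcal/mol, inside the margin; without the median shift the two values lie 4.0 kcal/mol apart.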